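Look at what is drawn around the reacting atoms in `[H]/[C-:3]=[N+:1](O)/[C:9](N)=C/C`. N1 carries a hydroxy group and a formal positive charge. C3, double-bonded to N1, carries one hydrogen and a formal negative charge. C9, also on N1, carries an amino group and a double bond to a carbon with a methyl group. What becomes of all this? Here is the whole reaction: `[H]/[C-:3]=[N+:1](O)/[C:9](N)=C/C>>C/C=[C:9](N)/[CH:3]=[N:1]/O`. Compare the two ends and you can read off the change: C9-C3 forms and C9-N1 breaks. So C9 leaves N1 and ends up on C3, while the hydroxy group stays on N1 and the amino group stays on C9. The formal charges are gone from the drawing.

The saddle point of this step and the minima on both sides were optimised at B3LYP-D3(BJ)/def2-SVP, and every other level you meet today is a single point on those geometries. What is open? How high is the barrier at each level, and how far does the number differ from one level to the next? Unless something else is named, an energy here is an electronic energy at B3LYP-D3(BJ)/def2-SVP in the gas phase, and a barrier is counted from the minimum at the reactant end of the path.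

Start with the level of the geometry: here the step has to pass a 41.8 kcal/mol barrier in electronic energy above the minimum at the reactant end of the path at B3LYP-D3(BJ)/def2-SVP in the gas phase. Now strip off the dispersion term, and on those same geometries the calculation shows a 41.5 kcal/mol barrier in electronic energy above the minimum at the reactant end of the path at B3LYP/def2-SVP//B3LYP-D3(BJ)/def2-SVP in the gas phase. Next, take another functional and another basis set: on the same geometries you get a 41.2 kcal/mol barrier in electronic energy above the minimum at the reactant end of the path at ωB97M-V/def2-TZVP//B3LYP-D3(BJ)/def2-SVP in the gas phase.

Now look at the two ends of the path. What separates the two minima? For the geometry's own level, the calculation has a reaction energy in electronic energy between the minima at the two ends of the path at B3LYP-D3(BJ)/def2-SVP in the gas phase that comes to -44.8 kcal/mol. With the dispersion term stripped off, you get a reaction energy in electronic energy between the minima at the two ends of the path at B3LYP/def2-SVP//B3LYP-D3(BJ)/def2-SVP in the gas phase that comes to -45.4 kcal/mol. The remaining level, on the same geometries, has a reaction energy in electronic energy between the minima at the two ends of the path at ωB97M-V/def2-TZVP//B3LYP-D3(BJ)/def2-SVP in the gas phase that comes to -44.0 kcal/mol.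

How large are the shifts in the barrier against the geometry's own level? Take them in the order you have just heard. At B3LYP-D3(BJ)/def2-SVP, in electronic energy, the D3(BJ) dispersion term moves the barrier, counted from the minimum at the reactant end of the path, by 0.3 kcal/mol, which counts as about the same. And the last level? In electronic energy in the gas phase, the change from B3LYP-D3(BJ)/def2-SVP to ωB97M-V/def2-TZVP//B3LYP-D3(BJ)/def2-SVP moves the barrier, counted from the minimum at the reactant end of the path, by 0.7 kcal/mol, which counts as about the same.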